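Which bonds have to be made and broken in `CC(C)[C@@H:3]([CH:4]=[CH2:5])[O:7][C:1](C)=[CH2:9]>>CC(C)/[CH:3]=[CH:4]/[CH2:5][CH2:9][C:1](C)=[O:7]`? C9-C5 forms and O7-C3 breaks. Those two are the bonds that appear and vanish as drawn, and the rest of the step comes from where they stand.

So walk along the left side with me. C3 carries a hydrogen, an isopropyl group, the oxygen O7 and C4, and C4 is double-bonded to the methylene end C5. O7 leads on to C1, which carries a methyl group and is double-bonded to the methylene end C9. You have a chain of six atoms: C9, C1, O7, C3, C4, C5. It has a double bond at each end. The bond that breaks, O7-C3, is the one in the middle of the chain, and the bond that forms joins its two ends.

What happens to the bonds in between? Every atom has to keep its valence. On the oxygen side, C9-C1 drops to a single bond and C1-O7 rises to a double bond, which gives the ketone. On the other side, C4-C5 drops to a single bond and C3-C4 rises to a double bond.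

Now read the right side. C1 carries the methyl group and O7, then come the two methylene carbons C9 and C5, then the alkene carbons C4 and C3, drawn E, with the isopropyl group on C3. C3, a stereocentre on the left, is an alkene carbon on the right.

Do these changes need separate steps? In the calculation all six belong to the same step, with one saddle point. What does that saddle point look like? At the saddle point the reacting atoms form a ring of six atoms, and its shape is a boat. How high does it stand?

Each number in a solvent rests on single points at the gas-phase geometries, in electronic energy at B3LYP-D3(BJ)/def2-SVP, and is set against the gas phase; the barrier is counted from the minimum at the reactant end of the path; up to 0.5 kcal/mol counts as about the same.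

For this step the calculation gives a barrier of 27.7 kcal/mol in the gas phase.

Acetonitrile lowers the barrier by 1.1 kcal/mol in the conductor-like model and lowers it by 1.0 kcal/mol in SMD.

Toluene lowers the barrier by 0.6 kcal/mol in the conductor-like model and lowers it by 0.7 kcal/mol in SMD.

Between the two solvents in the conductor-like model the barrier differs by 0.5 kcal/mol, which counts as about the same.

The charges are IAO charges.

The labelled atoms are C9, C1, O7, C3, C4 and C5 of the chain as drawn, and at them C9-C5 forms, O7-C3 breaks, C1-O7 and C3-C4 each rise to a double bond, and C9-C1 and C4-C5 each drop to a single bond.

At the transition state the labelled atoms bear about as much charge, signs aside, as at the reactant end of the path.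

In every 100 steps computed alike whose labelled atoms bear about as much charge, signs aside, at the transition state, acetonitrile in the conductor-like model lowers the barrier in 51, raises it in 16 and leaves it about the same in 33: this step belongs to the 51 with the lower barrier; in SMD acetonitrile lowers this step's barrier.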